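`CO[c:4]1o[cH:8][cH:7][cH:1]1.C/[N:9]=[CH:5]/c1ccncc1`

Question: what does the group on C5 do to the barrier and to the transition state when a methoxyfuran adds across an imine?

The furan `CO[c:4]1o[cH:8][cH:7][cH:1]1` carries a methoxy group on C4 and a hydrogen on C8. The imine `C/[N:9]=[CH:5]/c1ccncc1` carries a methyl group on N9 and the 4-pyridyl group on C5. In the partner imine `C/[N:9]=[CH:5]/C1OCCO1`, the 1,3-dioxolan-2-yl group stands on C5 in its place, and nothing else is changed. The 4-pyridyl member reacts as `CO[c:4]1o[cH:8][cH:7][cH:1]1.C/[N:9]=[CH:5]/c1ccncc1>>CO[C@:4]12O[C@H:8]([CH:7]=[CH:1]1)[C@H:5](c1ccncc1)[N:9]2C`. Two bonds form, C8-C5 and C4-N9, and C5-N9 drops to a single bond. The changed group therefore sits directly on an atom that gains a bond. Both members are taken along the endo approach, and the reacting atoms form a ring of six atoms at the transition state.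

The forecaster reasoned that the 4-pyridyl ring would pull electron density out of the imine and make it a stronger acceptor. The forecaster thought that a stronger acceptor should make the forming bonds easier. The forecaster expected the 1,3-dioxolan-2-yl group to withdraw only through its two oxygens and to leave the imine a weaker acceptor. It reasoned that the conjugation lost at C5 would be outweighed by this activation. The forecaster concluded that the 4-pyridyl member would have the lower barrier, and it guessed a size for the gap.

The setting, unless another is named: electronic energy, ωB97M-V/def2-TZVP//B3LYP-D3(BJ)/def2-SVP, the gas phase, with a barrier measured from the separated molecules. The blind forecast that the 4-pyridyl member would have the lower barrier does not hold: the barrier in electronic energy above the separated molecules at ωB97M-V/def2-TZVP//B3LYP-D3(BJ)/def2-SVP in the gas phase for the 4-pyridyl member, 24.4 kcal/mol, is higher than that for the 1,3-dioxolan-2-yl member, 23.1 kcal/mol. On the size of the effect, the blind forecast of 3.0 kcal/mol for the gap by which the 4-pyridyl member would lie below the other, both barriers taken in electronic energy above the separated molecules at ωB97M-V/def2-TZVP//B3LYP-D3(BJ)/def2-SVP in the gas phase, came out 4.3 kcal/mol too large. As for the change itself, the barrier in electronic energy above the separated molecules at ωB97M-V/def2-TZVP//B3LYP-D3(BJ)/def2-SVP in the gas phase of the 4-pyridyl member lies 1.3 kcal/mol above that of the 1,3-dioxolan-2-yl member.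

Now to the transition state of each member. For this part, charges are IAO charges and bond orders are Wiberg bond orders in the IAO basis, at B3LYP-D3(BJ)/def2-SVP. The group stands on C5. The bond to ask about at that atom is C8-C5. The two members are about the same in the share of its change in bond order that C8-C5 has made, the charge on C8, the charge on C4 and the charge on C5, all at the transition state. The other forming bond is C4-N9. The share of its change in bond order that C4-N9 has made at the transition state of the 4-pyridyl member, 41%, is larger than that at the transition state of the 1,3-dioxolan-2-yl member, 29%. C8-C5 is further along than C4-N9 at the transition state of the 1,3-dioxolan-2-yl member. At N9, the charge on N9 at the transition state of the 1,3-dioxolan-2-yl member, -0.42 e, is more negative than that at the transition state of the 4-pyridyl member, -0.37 e. Along the path, the transition state is central in both members. At the end of the step, the reaction energy in electronic energy between the separate, relaxed molecules of the two sides at ωB97M-V/def2-TZVP//B3LYP-D3(BJ)/def2-SVP in the gas phase for the 4-pyridyl member, -6.7 kcal/mol, is higher than that for the 1,3-dioxolan-2-yl member, -10.3 kcal/mol. One further pair of barriers remains. The barrier in electronic energy above the separated molecules at B3LYP-D3(BJ)/def2-SVP in the gas phase for the 1,3-dioxolan-2-yl member, 18.0 kcal/mol, is lower than that for the 4-pyridyl member, 22.6 kcal/mol.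

Does the barrier go along with the share of its change in bond order that C4-N9 has made?

In this pair the lower barrier in electronic energy above the separated molecules at ωB97M-V/def2-TZVP//B3LYP-D3(BJ)/def2-SVP in the gas phase goes with the smaller share of its change in bond order that C4-N9 has made at the transition state.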